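Start with what sits on the reacting atoms in `O=[C:7]1[CH2:9][CH:2]=[C:8](F)[C@@H:1](c2ccccc2)[O:3]1>>O=[C:7]=[O:3].F/[C:8]([CH:2]=[CH2:9])=[CH:1]/c1ccccc1`. C1 carries the phenyl group, one hydrogen and the ring oxygen O3, and it is the stereocentre of the reactant. Its neighbour C8 carries the fluorine and no hydrogen. C2, next along, has one hydrogen and is doubly bonded to C8. C9 is a methylene group, sitting between C2 and the carbonyl carbon C7. C7 has its carbonyl oxygen, which carries no label, and its single bond to O3; that makes up the ester group. Going round from C7, the ring runs C9, C2, C8, C1, O3 and back to C7. Counting atoms, the reactant `O=C1CC=C(F)[C@@H](c2ccccc2)O1` is one six-membered ring with the phenyl ring as its substituent. Two molecules come out: carbon dioxide, `O=C=O`, and the diene `C=C/C(F)=C\c1ccccc1`.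

The step drawn here, read from left to right, is a retro-hetero-Diels-Alder loss of carbon dioxide from a 3,6-dihydro-2-pyranone to a diene.

Now the bonds, label by label. Two bonds break, and both are ring bonds: C9-C7, a carbon-carbon bond, and C1-O3, a carbon-oxygen bond. As drawn, no bond forms between atoms that were apart in the reactant, and no hydrogen changes place: C9 keeps two, C2 and C1 keep one each. The other four changes are changes of order. O3-C7 rises to a double bond, and C7 leaves with its two oxygens as carbon dioxide. C9-C2 rises to a double bond, which turns the methylene carbon C9 into the terminal carbon of the diene. C8-C1 rises to a double bond, with the fluorine still on C8 and the phenyl group still on C1, and C1 stops being a stereocentre. C2-C8 drops to a single bond, and it ends up as the link between the two double bonds of the diene.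

At B3LYP-D3(BJ)/def2-SVP in the gas phase: electronic energies, counted from the minimum at the reactant end of the path; a bond's progress is the share made of its change in Wiberg bond order between the path's two ends. 40.0 kcal/mol up to the saddle point, -2.7 kcal/mol from end to end of the path. At the saddle point C9-C7 measures 1.75 Å (bond order 0.63) and C1-O3 measures 2.25 Å (bond order 0.24). There the two breaking bonds have come 54% of their way on the mean; in its class, 409 steps computed alike, the median is 53% and eight of ten lie between 50% and 56%: this step lies inside that span. Of these steps the half with a reaction energy of -0.4 kcal/mol or under has its saddle points at a median of 53%, the other half at 54%: within a point of each other: in this class the two halves do not part; this step is of the half with the lower reaction energies. Beside two other classes computed alike, from the most downhill on, each with its median reaction energy and the median of how far the bonds have come at its saddle points: 120 steps of the kind a 1,3-dipolar cycloaddition of an azomethine imine to an alkene: -37.5 kcal/mol, 31%; 415 steps of the kind a 1,3-dipolar cycloaddition of a nitrone to an alkene: -20.9 kcal/mol, 39%; this step's own class, 409 steps: -0.4 kcal/mol, 53%. Over the steps of this step's class the bond in C9-C7's place is the further along at the saddle point in 0 of every 100, the one in C1-O3's place in 100; in 0 the two are level or no call can be made; in this step C1-O3 is the further along. Within 3 points of the median of this step's class: there lie eight of ten or more of its steps, and so much a next step of the class has to allow for. This step's barrier is better taken from ωB97M-V/def2-TZVP, which on the same geometries gives 47.8 kcal/mol.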